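`[H]\N=[CH:6]/[C:7](=[C:4](O)/C=N/[H])[NH2:1]`

The step makes one bond and breaks one. C4-C6 forms, and C7-C6 breaks. The carbon C6 carries an imine nitrogen, and as a whole group it leaves C7 and ends on the neighbouring carbon C4.

What does the starting structure look like? In `[H]\N=[CH:6]/[C:7](=[C:4](O)/C=N/[H])[NH2:1]` the atom C7 bears the amino nitrogen N1 and the imine carbon C6, and it is drawn with a double bond to C4. C4 in turn bears a hydroxyl group and a second imine carbon.

What stands at the other end? In `[H]/N=[CH:6]\[C:4](O)(/C=N/[H])[C-:7]=[NH2+:1]` the atom C4 has four single bonds: to the hydroxyl oxygen, to the two imine carbons and to C7. C4-C7 drops to a single bond. C7-N1 rises to a double bond. As drawn, C7 carries a negative formal charge and N1 a positive one, and C7 is left with two neighbours, C4 and N1.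

What shape does the saddle point take? C6 is bound to C7 at the start and to C4 at the end, and these two are bound to each other. Three of the four labelled atoms, C4, C6 and C7, form a ring at the saddle point. N1 lies outside that ring, and so does the changing bond C7-N1.

On which geometries do the energies rest? The saddle point and the minima on both sides were optimised at B3LYP-D3(BJ)/def2-SVP in the gas phase. Every other level enters as a single point on those structures. As for the convention, what follows is electronic energy at B3LYP-D3(BJ)/def2-SVP in the gas phase wherever nothing else is named, with each barrier counted from the minimum at the reactant end of the path.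

How high is the barrier for moving C6 across, and how does the number differ among these levels? For this migration, with the saddle point and the minima on both sides kept as optimised at B3LYP-D3(BJ)/def2-SVP, the barrier in electronic energy above the minimum at the reactant end of the path in the gas phase comes to 68.3 kcal/mol at B3LYP-D3(BJ)/def2-SVP, 68.2 kcal/mol at B3LYP/def2-SVP, 64.9 kcal/mol at M06-2X/def2-TZVP and 64.8 kcal/mol at ωB97M-V/def2-TZVP.

How does the product end of the path stand against the reactant end? The geometry's own level yields a reaction energy in electronic energy between the minima at the two ends of the path at B3LYP-D3(BJ)/def2-SVP in the gas phase that comes to 45.7 kcal/mol. Next in the list comes a reaction energy in electronic energy between the minima at the two ends of the path at B3LYP/def2-SVP//B3LYP-D3(BJ)/def2-SVP in the gas phase that comes to 46.5 kcal/mol. The third level has a reaction energy in electronic energy between the minima at the two ends of the path at M06-2X/def2-TZVP//B3LYP-D3(BJ)/def2-SVP in the gas phase that comes to 39.6 kcal/mol. The fourth has a reaction energy in electronic energy between the minima at the two ends of the path at ωB97M-V/def2-TZVP//B3LYP-D3(BJ)/def2-SVP in the gas phase that comes to 37.7 kcal/mol.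

What remains is each shift of the barrier against the geometry's own level, in the same order of levels. To begin, going from B3LYP-D3(BJ)/def2-SVP to B3LYP/def2-SVP//B3LYP-D3(BJ)/def2-SVP, in electronic energy in the gas phase, moves the barrier, counted from the minimum at the reactant end of the path, by 0.1 kcal/mol, which counts as about the same. Then, going from B3LYP-D3(BJ)/def2-SVP to M06-2X/def2-TZVP//B3LYP-D3(BJ)/def2-SVP, in electronic energy in the gas phase, lowers the barrier, counted from the minimum at the reactant end of the path, by 3.4 kcal/mol. Finally, going from B3LYP-D3(BJ)/def2-SVP to ωB97M-V/def2-TZVP//B3LYP-D3(BJ)/def2-SVP, in electronic energy in the gas phase, lowers the barrier, counted from the minimum at the reactant end of the path, by 3.5 kcal/mol.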